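`CN(C)/[C:3](=[CH:1]\COC[CH:9]=[CH2:7])[CH:2]=[CH2:4]`

Take nothing on trust, and start with the drawing. A dimethylamino group sits on C3. C3 is doubly bonded to C1 and singly bonded to C2, and C2 is doubly bonded to the terminal carbon C4. C1 carries a methylene group, which leads through an ether oxygen and a second methylene group to C9, and C9 is doubly bonded to the terminal carbon C7.

The step as drawn is `CN(C)/[C:3](=[CH:1]\COC[CH:9]=[CH2:7])[CH:2]=[CH2:4]>>CN(C)[C:3]1=[CH:2][CH2:4][CH2:7][C@H:9]2COC[C@H:1]21`. Compare the two sides atom by atom: two bonds form, C1-C9 and C4-C7. C3-C2 rises to a double bond. C1-C3 drops to a single bond, and so do C2-C4 and C9-C7.

The step drawn here, read from left to right, is an intramolecular Diels-Alder reaction.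

From the structures alone, one would expect the amino group on C3 to push hardest at C1. The forecaster reasoned that C1 would be the most nucleophilic carbon, and that the short tether would hold C9 close to it. The forecaster concluded that C1-C9 would change before C4-C7 along the path. It expected one stage, through a single transition state with no intermediate. The forecaster judged that this transition state would be central. The forecaster argued that the plain alkene at C9 and C7 would hold the barrier up, while the amino group and the tether should bring it down.

Each of these claims wants checking against the calculation. The setting, unless another is named: electronic energy, B3LYP-D3(BJ)/def2-SVP, the gas phase, with a barrier measured from the minimum at the reactant end of the path. By bond order is meant the Wiberg bond order in the IAO basis, by charge the IAO charge.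

Where do C1-C9 and C4-C7 stand at a point on the climb? At 27% of the stretch of the path in which the bonds change, the electronic energy at B3LYP-D3(BJ)/def2-SVP in the gas phase is 16.6 kcal/mol above the minimum at the reactant end of the path, with C1-C9 at 2.46 Å (bond order 0.13), C4-C7 at 2.48 Å (0.14).

Where on the stretch does the saddle point sit? The transition state lies at 46% of the stretch of the path in which the bonds change.

How high is that saddle point? The calculation reports a barrier that comes to 25.6 kcal/mol above the minimum at the reactant end of the path, in electronic energy at ωB97M-V/def2-TZVP//B3LYP-D3(BJ)/def2-SVP in the gas phase. Beside it stands a barrier that comes to 20.3 kcal/mol above the minimum at the reactant end of the path, in electronic energy at B3LYP-D3(BJ)/def2-SVP in the gas phase. The blind forecast of 23.0 kcal/mol for the barrier in electronic energy above the minimum at the reactant end of the path at B3LYP-D3(BJ)/def2-SVP in the gas phase was 2.7 kcal/mol too high.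

On the position of the saddle point, the blind forecast that the transition state would be central does not hold: the two forming bonds have made 34% of their change in bond order at the transition state, on average: by that measure (under 40% early, over 60% late) it is early; where it lies on the way, in per cent of the stretch, is another measure.

And the two forming bonds, C1-C9 and C4-C7: how do they stand against each other at the saddle point? At the transition state, C4-C7 and C1-C9 are about equally far along. The blind forecast that C1-C9 would change before C4-C7 along the path stays open: the calculation does not settle it.

On the shape of the path, the forecast that the path would run in one stage holds: the path runs in one stage.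

Past the saddle point, what has become of C1-C9 and C4-C7? At 99% of the stretch of the path in which the bonds change, the electronic energy at B3LYP-D3(BJ)/def2-SVP in the gas phase is 23.8 kcal/mol below the minimum at the reactant end of the path, with C1-C9 at 1.68 Å (bond order 0.91), C4-C7 at 1.61 Å (0.97). The path goes on beyond the point at 99% of that stretch: the energy there is still 18.2 kcal/mol above the minimum at the product end of the path. The whole step comes to a reaction energy of -42.0 kcal/mol between the minima at the two ends of the path, in electronic energy at B3LYP-D3(BJ)/def2-SVP in the gas phase.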